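Let us take this case in the order in which a mind would take it. What could the forecaster see? Only the two drawn structures, the list of bonds that change, and the questions asked. What could it not see? Any number from the calculation.

Look at the reactant yourself, `N[C:5]1=[CH:3]N[CH2:7][C:1]1=[O:8]`. It is a ring of five atoms. C1 carries the oxygen O8 and is joined to the methylene carbon C7 on one side and to C5 on the other. C5 bears an amino group and is drawn with a double bond to C3. A ring nitrogen links C3 and C7. Now the product, `N[C:5](=[C:1]=[O:8])[C@@H:3]1N[CH2:7]1`. C7-C1 breaks and C7-C3 forms, so C7, C3 and the nitrogen close a ring of three atoms. C5-C3 drops to a single bond, and C1, C5 and O8 are left outside that ring as a cumulated chain. The reacting atoms C7, C1, C5 and C3 make a ring of four atoms at the transition state.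

How did the forecaster reason from there? The forecaster pictured a saturated carbon shifting from one end of a three-carbon frame to the other. It reasoned that such a shift would keep the bonding electrons poorly in phase. The forecaster thought the amino group on C5 and the ring nitrogen would help somewhat. The forecaster judged that a conjugated ring of five atoms would be traded for a less stable product. It therefore expected a late transition state. The new bond from C7 should then already be fairly short, and the old bond from C7 should be considerably stretched. With all of this against the step, the forecaster expected a barrier above the range of ordinary pericyclic steps.

Now to the calculation, geometry before energy. The saddle point has a single imaginary frequency of 775i cm-1, and the path has a single stage. How are the two bonds to C7 placed there? The calculation gives lengths of 1.89 Å for C7-C3 and 2.32 Å for C7-C1 at the transition state. For reference, the calculation gives a C7-C1 distance of 1.53 Å at the reactant end of the path and a C7-C3 distance of 1.49 Å at the product end of the path. A word on definitions: bond orders are Wiberg bond orders in the IAO basis and charges are IAO charges, at B3LYP-D3(BJ)/def2-SVP. By that measure, the two forming and breaking bonds have made 64% of their change in bond order on average at the transition state.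

How high is the climb? A convention comes in here: what follows is electronic energy at ωB97M-V/def2-TZVP on geometries from B3LYP-D3(BJ)/def2-SVP in the gas phase wherever nothing else is named, with each barrier counted from the minimum at the reactant end of the path. The calculation gives a barrier of 87.2 kcal/mol in electronic energy above the minimum at the reactant end of the path at ωB97M-V/def2-TZVP//B3LYP-D3(BJ)/def2-SVP in the gas phase. Across the step it gives a reaction energy of 42.2 kcal/mol in electronic energy between the minima at the two ends of the path at ωB97M-V/def2-TZVP//B3LYP-D3(BJ)/def2-SVP in the gas phase.

Now you can go through the guesses one at a time. On where the saddle point sits: the blind forecast that the transition state would be late holds: the transition state is late. On the forming bond: the blind forecast of 2.05 Å for C7-C3 at the transition state came out 0.16 Å too long. On the breaking bond: the forecast of 2.25 Å for C7-C1 came out 0.07 Å too short, which counts as a hit. On the energy: the blind forecast of 62.0 kcal/mol for the barrier in electronic energy above the minimum at the reactant end of the path at ωB97M-V/def2-TZVP//B3LYP-D3(BJ)/def2-SVP in the gas phase came out 25.2 kcal/mol too low.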